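Notes to self on this one, starting from the drawing. The azide `C[N:6]=[N+:4]=[N-:1]` has a methyl group on N6, and its other end, N1, carries no group at all. The partner `COc1ccc(S(=O)(=O)[C:3]#[N:9])cc1` has its cyano carbon C3 sitting directly on the sulfonyl sulfur, with a methoxyphenyl ring on the other side of that sulfur and the methoxy group para to it. N9, the cyano nitrogen, carries nothing. The product as drawn is `COc1ccc(S(=O)(=O)[c:3]2[n:6](C)[n:4][n:1][n:9]2)cc1`: a five-membered ring of C3, N6, N4, N1 and N9, with the methyl group still on N6 and the sulfonyl group still on C3. Reading round that ring, two bonds are new, N6-C3 and N1-N9, so the nitrogen with the methyl group and the carbon with the sulfonyl group end up as neighbours.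

As drawn, from left to right, this step is a 1,3-dipolar cycloaddition of an organic azide to a cyano group.

The saddle point and the minima on both sides were optimised at B3LYP-D3(BJ)/def2-SVP, and at that saddle point the reacting atoms form a ring of five atoms. M06-2X/6-311+G(d,p) and ωB97M-V/def2-TZVP are single points on those structures. What do I want from this? How high is the barrier at each level, and how far apart are the numbers for this one saddle point? Does each single point shift the barrier the same way?

What follows is electronic energy at B3LYP-D3(BJ)/def2-SVP in the gas phase, with each barrier counted from the separated molecules, wherever nothing else is named.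

Shifts before barriers, one level after the other. For the first single point, in electronic energy in the gas phase, the change from B3LYP-D3(BJ)/def2-SVP to M06-2X/6-311+G(d,p)//B3LYP-D3(BJ)/def2-SVP raises the barrier, counted from the separated molecules, by 5.2 kcal/mol. For the second single point, in electronic energy in the gas phase, the change from B3LYP-D3(BJ)/def2-SVP to ωB97M-V/def2-TZVP//B3LYP-D3(BJ)/def2-SVP raises the barrier, counted from the separated molecules, by 7.8 kcal/mol.

Now the barriers themselves: keeping the structures of the saddle point and of the minima on both sides as B3LYP-D3(BJ)/def2-SVP gave them, the barrier in electronic energy above the separated molecules in the gas phase is 8.3 kcal/mol at B3LYP-D3(BJ)/def2-SVP, 13.5 kcal/mol at M06-2X/6-311+G(d,p) and 16.1 kcal/mol at ωB97M-V/def2-TZVP.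

Last, the two ends of the step, product set against the two reactants. For the geometry's own level, the calculation has a -42.1 kcal/mol reaction energy at B3LYP-D3(BJ)/def2-SVP in the gas phase, in electronic energy, between the separate, relaxed molecules of the two sides. Next in line stands a -42.7 kcal/mol reaction energy at M06-2X/6-311+G(d,p)//B3LYP-D3(BJ)/def2-SVP in the gas phase, in electronic energy, between the separate, relaxed molecules of the two sides. The third entry in my notes is a -41.8 kcal/mol reaction energy at ωB97M-V/def2-TZVP//B3LYP-D3(BJ)/def2-SVP in the gas phase, in electronic energy, between the separate, relaxed molecules of the two sides.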